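`N#CC[N:5]=[N+:4]=[N-:7].COC(OC)[CH:1]=[CH2:6]`

The bonds that change here lie in a ring of five atoms: C1 and C6 from the alkene, and N5, N4 and N7 from the azide. The azide is `N#CC[N:5]=[N+:4]=[N-:7]`, a chain of three nitrogens hung on a methylene group that also carries a cyano group. N5 is the nitrogen attached to that methylene, N4 is the middle nitrogen with the formal positive charge, and N7 is the free end with the formal negative charge. The alkene is `COC(OC)[CH:1]=[CH2:6]`. C1 is the substituted carbon of the double bond and holds the carbon with the two methoxy groups; C6 is the unsubstituted methylene end.

The product is `COC(OC)[C@H:1]1[N:5](CC#N)[N:4]=[N:7][CH2:6]1`, a five-membered ring made of three nitrogens and two carbons. Reading the drawings side by side gives the bookkeeping. N5-C1 forms, joining the substituted nitrogen to the substituted carbon. N7-C6 forms, joining the free nitrogen end to the methylene end. C1-C6 drops to a single bond. N5-N4 drops to a single bond as well. Between N4 and N7 the drawings show a double bond on both sides of the arrow. C1 ends up as a stereocentre carrying the acetal carbon, next to the nitrogen that carries the cyanomethyl arm.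

That leaves the questions a drawing cannot settle. How high is the top of the path? Where along the bond changes does that top lie? How long are the two new bonds there, and how long are they further on toward the ring? Does anything interrupt the path between the two partners and the ring?

Two conventions are needed to read what comes next. On the energies, energies are given in electronic energy at B3LYP-D3(BJ)/def2-SVP in the gas phase, unless something else is named, and a barrier is counted from the complex of the two partners. On the bonding, by bond order is meant the Wiberg bond order in the IAO basis, by charge the IAO charge.

As for the outline of the path, the path has a single stage. The place to look at now is the top, with an eye on the two gaps across which the ring closes. In the calculation, 45% into the stretch of the path in which the bonds change, the electronic energy at B3LYP-D3(BJ)/def2-SVP in the gas phase stands at 15.7 kcal/mol above the complex of the two partners; N5-C1 is 2.18 Å long (bond order 0.30), N7-C6 is 2.16 Å long (0.35). On the position of that top, judged by how far the bond changes have come, the transition state is early.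

For each new bond one can also ask where on the path it reaches the midpoint of its own change. The computed bond orders say that N5-C1 reaches half of its change at 60% of the stretch of the path in which the bonds change, and that N7-C6 reaches half of its change at 55% of that stretch.

Next, look at a point on the product side of the top, again at the same two contacts and at the energy. There, 76% into the stretch of the path in which the bonds change, the electronic energy at B3LYP-D3(BJ)/def2-SVP in the gas phase stands at 3.3 kcal/mol above the complex of the two partners; N5-C1 is 1.88 Å long (bond order 0.68), N7-C6 is 1.77 Å long (0.78).

What remains is the height of the climb itself, which matters to anyone planning to use this cycloaddition. The path as optimised gives a barrier in electronic energy above the complex of the two partners at B3LYP-D3(BJ)/def2-SVP in the gas phase that comes to 15.7 kcal/mol. Re-evaluating the energy on the same geometries yields a barrier in electronic energy above the complex of the two partners at ωB97M-V/def2-TZVP//B3LYP-D3(BJ)/def2-SVP in the gas phase that comes to 20.3 kcal/mol.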